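Start with the two partners as drawn, the azide `Clc1ccccc1[N:4]=[N+:5]=[N-:8]` and the alkyne `COC[C:1]#[CH:9]`. In the azide, three nitrogens stand in a row. N4 carries a phenyl ring, and that ring has a chlorine on the carbon next to the one bonded to N4. N5 is the middle nitrogen, with a formal plus charge, and N8 is the outer one, with a formal minus charge and nothing else attached. In the alkyne, C1 carries a methoxymethyl group, whose methylene carbon sits right beside the triple bond, and C9 carries only a hydrogen.

The product as drawn is `COC[c:1]1[n:8][n:5][n:4](-c2ccccc2Cl)[cH:9]1`. Two bonds form: N4-C9 joins the nitrogen bearing the phenyl ring to the carbon bearing the hydrogen, and N8-C1 joins the outer nitrogen to the carbon bearing the methoxymethyl group. C9-C1 is drawn as a triple bond in the alkyne and as part of the new ring in the product, and N5-N8 also ends up in that ring. The product holds a five-membered ring with three nitrogens in a row. Within it, C9 stands between N4 and C1, so the chlorinated phenyl ring and the methoxymethyl group sit on ring atoms with one carbon between them.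

As drawn, from left to right, this step is a 1,3-dipolar cycloaddition of an azide to an alkyne.

For anyone planning this step, the open matters are how high the path climbs, where its top lies, and where the atoms stand on either side of that top. To follow the path, unless the sentence names something else, read every energy as electronic energy at B3LYP-D3(BJ)/def2-SVP in the gas phase and every barrier as measured from the complex of the two partners. Charges are IAO charges and bond orders are Wiberg bond orders in the IAO basis.

Look at the two pairs N4 with C9 and N8 with C1. 3% into the stretch of the path in which the bonds change, the electronic energy at B3LYP-D3(BJ)/def2-SVP in the gas phase stands at 12.9 kcal/mol above the complex of the two partners; N4-C9 is 2.45 Å long (bond order 0.08), N8-C1 is 2.51 Å long (0.07).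

Where does the transition state lie? The transition state is reached at 32% of the stretch of the path in which the bonds change.

How high is the barrier? The climb comes out as a barrier of 18.4 kcal/mol at B3LYP-D3(BJ)/def2-SVP in the gas phase, in electronic energy, above the complex of the two partners. Alongside it stands a barrier of 21.9 kcal/mol at ωB97M-V/def2-TZVP//B3LYP-D3(BJ)/def2-SVP in the gas phase, in electronic energy, above the complex of the two partners.

Is the transition state early or late? Early or late is judged here by the bond orders: on average the two forming bonds have come 23% of their way at the transition state (early under 40%, late over 60%), which makes it early; the place on the way, in per cent of the stretch, is a second measure. The path has a single stage.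

Now N4-C9 and N8-C1 again, past the transition state. 77% into the stretch of the path in which the bonds change, the electronic energy at B3LYP-D3(BJ)/def2-SVP in the gas phase stands at 17.7 kcal/mol below the complex of the two partners; N4-C9 is 1.71 Å long (bond order 0.90), N8-C1 is 1.57 Å long (1.02). From the point at 77% of that stretch the energy has 48.9 kcal/mol yet to fall to the minimum at the product end of the path. The calculation gives a reaction energy of -66.6 kcal/mol at B3LYP-D3(BJ)/def2-SVP in the gas phase, in electronic energy, between the minima at the two ends of the path.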